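The bonds to be made in `C[CH:6]=[N+:9]=[N-:8].C[C:3](C)=[N:4]C(F)(F)F>>C[C@H:6]1[N:9]=[N:8][N:4](C(F)(F)F)[C:3]1(C)C` are C6-C3 and N8-N4. The step drawn here, read from left to right, is a 1,3-dipolar cycloaddition of a diazo compound to an imine.

Which bonds are gone on the product side? Every pair of atoms bonded on the left stays bonded on the right. C6-N9 drops to a single bond, and C3-N4 drops to a single bond.

What are the two molecules on the left? One is a diazo compound, a chain of C6, N9 and N8, with a double bond between C6 and N9 and another between N9 and N8. N9 bears a formal positive charge and N8 a formal negative charge. C6 carries a methyl group and one hydrogen. The other molecule is an imine with its double bond between C3 and N4. C3 carries two methyl groups, and N4 carries a trifluoromethyl group.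

What is the molecule on the right? It is a neutral ring of five atoms, running C6, N9, N8, N4, C3, with one double bond, between N9 and N8. The formal charges of the diazo compound are absent from it. C6 is a stereocentre, drawn with a defined configuration. N4 has three neighbours: N8, C3 and the carbon of the trifluoromethyl group.

One set of geometries, optimised at B3LYP-D3(BJ)/def2-SVP, serves both levels; electronic energies in the gas phase are used throughout; each reaction energy is taken between the separate, relaxed molecules of the two sides.

The reaction energy of this step is -23.2 kcal/mol at B3LYP-D3(BJ)/def2-SVP, -15.8 kcal/mol at B3LYP-D3(BJ)/def2-TZVP, a shift of +7.4 kcal/mol.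

In this class, with 68 steps counted, the shift has its median at +6.8 kcal/mol; +5.6 kcal/mol to +8.4 kcal/mol holds eight of ten; this step is among those counted and lies inside that span.

With a further step of this class in hand, add 6.8 kcal/mol to its reaction energy at B3LYP-D3(BJ)/def2-SVP to estimate the one at B3LYP-D3(BJ)/def2-TZVP, allowing 1.6 kcal/mol, as far as that span reaches from the median; it is the shift's spread that the margin measures: how near either level comes to the true value is another matter.

Worked on this step, -23.2 kcal/mol plus 6.8 kcal/mol makes -16.4 kcal/mol, against -15.8 kcal/mol at B3LYP-D3(BJ)/def2-TZVP, a gap of 0.6 kcal/mol, inside the margin. With the geometries unchanged, a better level, ωB97M-V/def2-TZVP, gives this step a reaction energy of -26.0 kcal/mol.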